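What has to change in `CC[C:4]([CH:8]=[CH2:1])=[CH2:9].NC(=O)[CH:2]=[CH2:6]>>CC[C:4]1=[CH:8][CH2:1][CH2:6][C@H:2](C(N)=O)[CH2:9]1`, and what does each molecule become?

C1-C6 and C9-C2 form, two new carbon-carbon single bonds; C1-C8, C4-C9 and C6-C2 each drop to a single bond, and C8-C4 rises to a double bond. The step drawn here, read from left to right, is a Diels-Alder reaction.

Take the left side slowly, since two molecules stand there. One of them, `[CH2:1]=[CH:8][C:4](=[CH2:9])CC`, is a diene: a chain of four carbons in the order C1, C8, C4, C9, with the double bonds C1-C8 and C4-C9 joined through the single bond C8-C4. C1 and C9 are its methylene ends, C8 carries one hydrogen, and C4 carries an ethyl group. The other, `[CH2:6]=[CH:2]C(N)=O`, is acrylamide, whose double bond is C6-C2: C6 is a methylene end, and C2 carries one hydrogen and the carbamoyl group.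

Now the right side, where one molecule stands. `CC[C:4]1=[CH:8][CH2:1][CH2:6][C@H:2](C(N)=O)[CH2:9]1` is a ring of six carbons, running C4, C8, C1, C6, C2, C9 and back to C4. C1, C6 and C9 are its methylene carbons. C9 stands between the ethyl-bearing C4 and the carbamoyl-bearing C2, and C2 is a stereocentre as drawn.

By reaction energy is meant the difference between the separate, relaxed molecules of the two sides; the two levels differ in how the energy is computed, not in the structures: the geometries are those of B3LYP-D3(BJ)/def2-SVP; electronic energies in the gas phase are used throughout.

The reaction energy of this step is -47.8 kcal/mol at B3LYP-D3(BJ)/def2-SVP, -39.9 kcal/mol at B3LYP-D3(BJ)/def2-TZVP: a shift of +7.9 kcal/mol.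

Among the 4,069 steps counted for this class, the same change of level shifts the reaction energy by +7.6 kcal/mol in the median, by +5.0 kcal/mol to +8.9 kcal/mol in eight of ten; this step is among those counted and lies inside that span.

With a further step of this class in hand, the class's rule gives that step's reaction energy at B3LYP-D3(BJ)/def2-TZVP as the one at B3LYP-D3(BJ)/def2-SVP plus 7.6 kcal/mol, with a margin of 2.6 kcal/mol (how far that span reaches from its median); it is the shift's spread that the margin measures: how near either level comes to the true value is another matter.

On this step: -47.8 kcal/mol plus 7.6 kcal/mol gives -40.2 kcal/mol; at B3LYP-D3(BJ)/def2-TZVP the calculation gives -39.9 kcal/mol; the two values lie 0.3 kcal/mol apart, inside the margin.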